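`Cc1ccc([C@H:8](C)[c:3]2[n:4][o:7][c:1](=O)[o:9]2)cc1`

The reacting carbon C8 is a stereocentre: it bears one hydrogen, a methyl group and a benzene ring with a second methyl group at the opposite ring position, and its fourth bond runs to C3 of a dioxazolone ring. The step as drawn is `Cc1ccc([C@H:8](C)[c:3]2[n:4][o:7][c:1](=O)[o:9]2)cc1>>Cc1ccc([C@H:8](C)[N:4]=[C:3]=[O:9])cc1.O=[C:1]=[O:7]`. As drawn, from left to right, this step is a loss of carbon dioxide from a dioxazolone to an isocyanate (the Lossen type).

The dioxazolone ring has five members, in the order C3, N4, O7, C1 and O9. C3 carries the side chain. Its ring neighbours are N4, joined by a double bond as drawn, and O9, joined by a single bond. N4 bears no substituent outside the ring and has a single bond to O7. C1 stands between the ring oxygens O7 and O9 and carries a carbonyl oxygen outside the ring, an atom without a label.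

Three bonds break: C8-C3, N4-O7 and C1-O9. One bond forms: C8-N4. The breaking of N4-O7 and C1-O9 cuts the ring into two fragments. One fragment holds C3, N4 and O9; the other holds C1, O7 and the carbonyl oxygen. The side chain ends up on the fragment with N4, now attached through nitrogen in place of carbon. The bonds from C8 to its hydrogen, its methyl group and the benzene ring stand unchanged on both sides, and both sides are drawn with the same arrangement at C8, N4 occupying the position held by C3.

New in the isocyanate are the C8-N4 bond and the double bond at O9: C3-O9 rises to a double bond, and C3 now bears just N4 and O9. In carbon dioxide, O7-C1 rises to a double bond, and C1 bears two doubly bonded oxygens.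

In this class one molecule passes through the saddle point; level, geometries and harmonic frequencies: B3LYP-D3(BJ)/def2-SVP; an ideal gas, 298.15 K, 1 atm; barriers count from the reactant at its lowest located minimum. The Gibbs free energy of activation is the electronic barrier plus the changes in zero-point energy and thermal enthalpy, plus the entropy term, which is minus the temperature times the change in entropy. 36.4 kcal/mol in electronic energy, 32.5 kcal/mol in free energy: a correction of -3.9 kcal/mol. The entropy term alone comes to -1.4 kcal/mol: a single molecule keeps its translation and nearly all its rotation on the way to the saddle point. Four in five of 233 counted reactions of the class show a correction from -4.8 kcal/mol to -3.7 kcal/mol, median -4.2 kcal/mol; here it lies inside that range. Among these reactions a correction of -4.2 kcal/mol brought the electronic barrier to the one in free energy, within a margin of 0.6 kcal/mol, in at least four cases in five. Here: 32.2 kcal/mol with the median correction, 32.5 kcal/mol by the calculation: 0.3 kcal/mol apart, inside the margin.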